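Bonds to make and break in `C[S@@:6]([CH2:3][C:9](c1cccc(F)c1)=[CH2:5])=[O:1]>>C[S:6][O:1][CH2:5][C:9](c1cccc(F)c1)=[CH2:3]`: C5-O1 forms, as the sulfoxide oxygen O1 bonds to the terminal methylene carbon C5, and C3-S6 breaks, which takes the allyl chain off sulfur. The reactant is a sulfoxide, and sulfur S6 is drawn as a stereocentre. S6 carries a methyl group, the oxygen O1 and the methylene carbon C3. C3 is joined to C9, the middle carbon of the allyl unit. C9 carries a phenyl ring with a fluorine meta to the point of attachment, and C9 is double-bonded to C5, an unsubstituted methylene end. The reacting atoms S6, O1, C5, C9 and C3 make up a ring of five atoms at the transition state. In the same step C5-C9 drops to a single bond, C9-C3 rises to a double bond, and S6-O1 drops to a single bond. What comes out is a sulfenate ester: O1 now links S6 to C5, S6 has lost its stereocentre, and C3 is the new methylene end of the alkene.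

32 reactions that we have computed ourselves make up a card (the numbers of one class's reactions, counted together) of this reaction's class: each is, as drawn, a [2,3]-sigmatropic rearrangement of an allylic sulfoxide or selenoxide (the Mislow-Evans type); all of them start from an allyl methyl sulfoxide with a group on the middle carbon or an (E) group on the far end carbon of the allyl part, or a sulfoxide with an unsubstituted allyl group and a carbon group other than methyl on sulfur; in all they have 11 to 15 non-hydrogen atoms. The setting: electronic energy, ωB97M-V/def2-TZVP//B3LYP-D3(BJ)/def2-SVP, the gas phase; a barrier is measured from the minimum at the reactant end of the path. The card's barriers have a median of 24.4 kcal/mol; eight of ten lie between 23.0 kcal/mol and 26.3 kcal/mol. How far the median of the others carries as an estimate, the members show: left out in turn and given it, they are missed by 1.3 kcal/mol on the mean; for 81% of them it lies within two kcal/mol. For this reaction, left out of the count, the card says 24.3 kcal/mol. Computed, this reaction's barrier comes to 24.9 kcal/mol. Held against the range that eight in ten of the card's barriers fill, this barrier lies inside it. 0.6 kcal/mol too low: so the estimate came out, a miss smaller than the card's mean error of 1.3 kcal/mol. At the saddle point, C5-O1 measures 2.03 Å to 2.13 Å in eight of ten of the card's reactions, 2.06 Å by the card's estimate and 2.06 Å in the calculation; C3-S6 measures 2.44 Å to 2.61 Å in eight of ten of the card's reactions, 2.48 Å by the card's estimate and 2.46 Å in the calculation.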